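In `CC(C)/[N:7]=[C:3](\C)[N-:2][N+:8]#[C:1]c1ccccc1Cl>>CC(C)[n:7]1[c:3](C)[n:2][n:8][c:1]1-c1ccccc1Cl`, one bond has to be made, C1-N7, and the drawing has none to break.

As drawn, from left to right, this step is a ring closure of an N-imidoyl nitrile imine to a 4H-1,2,4-triazole.

What does the reactant carry at its reacting atoms? It is an open chain of five atoms, N7, C3, N2, N8 and C1, and it is neutral overall. N7 bears an isopropyl group and is double-bonded to C3. C3 bears a methyl group and is singly bonded to N2, which holds a formal negative charge. N2 is joined to N8, which holds a formal positive charge and is triple-bonded to C1. C1 bears a chlorophenyl group, with the chlorine on the ring carbon next to the one attached to C1.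

Where does the new bond fall? N7 and C1 are the two ends of the chain, and C1-N7 joins them.

What becomes of the bonds between those ends? N2-C3 rises to a double bond. C3-N7 drops to a single bond. C1-N8, triple in the reactant, is a double bond in the product when its bonds are drawn localised.

What is new in the product? It has a five-membered ring, closed by C1-N7, and it carries no formal charges. N7 now bears the isopropyl group as a ring nitrogen, and C1 bears the chlorophenyl group as a ring carbon.

In the steps of this class one molecule passes through the saddle point; either barrier is a height above the reactant at its lowest located minimum; energies, harmonic frequencies and geometries are from B3LYP-D3(BJ)/def2-SVP, gas phase. To the electronic barrier is added the change in zero-point energy, the energy that a molecule's vibrations keep even at absolute zero. On this step a correction of -0.4 kcal/mol links the electronic barrier, 5.0 kcal/mol, to the barrier with zero-point energy, 4.6 kcal/mol.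

Counted over 65 of the class's steps, the correction has a median of -0.5 kcal/mol; the middle four fifths reach from -0.6 kcal/mol to -0.4 kcal/mol; the step told here lies at the upper end of that range. With only the electronic barrier of a further step in hand: take off 0.5 kcal/mol, keep 0.1 kcal/mol as margin; at least four of five counted steps lay inside. Here: 5.0 kcal/mol less 0.5 kcal/mol leaves 4.5 kcal/mol, against 4.6 kcal/mol computed: 0.1 kcal/mol apart, inside the margin.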